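Which bonds have to be made, and which have to change, in `CN(C)C(=O)[CH:2]=[N+:9]=[N-:4].COC[C:1]#[CH:6]>>COC[C:1]1=[CH:6][N:4]=[N:9][C@@H:2]1C(=O)N(C)C`? Two bonds are new on the right-hand side: C2-C1 and N4-C6. The drawing shows no bond that breaks outright. C2-N9 drops to a single bond, and C1-C6, a triple bond on the left, stands as a double bond on the right.

The step drawn here, read from left to right, is a 1,3-dipolar cycloaddition of a diazo compound to an alkyne.

What does the step build? In the product `COC[C:1]1=[CH:6][N:4]=[N:9][C@@H:2]1C(=O)N(C)C`, the atoms C2, C1, C6, N4 and N9 are joined in a ring of five atoms. The methoxymethyl group stands on C1, and the dimethylamide group stands on C2.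

What does the saddle point between the two sides look like? There the reacting atoms form a ring of five atoms, and the carbonyl group on C2 is s-trans.

Where was that structure found? The saddle point and the minima on both sides were optimised at B3LYP-D3(BJ)/def2-SVP in the gas phase. Every other level named below is a single point on those geometries.

Two questions are open. What does each of the other levels do to the barrier of this saddle point? And how high is the barrier at each level?

What follows is electronic energy at B3LYP-D3(BJ)/def2-SVP in the gas phase, with each barrier counted from the separated molecules, wherever nothing else is named.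

The shifts come one level at a time, starting from the geometry's own. Going from B3LYP-D3(BJ)/def2-SVP to B3LYP/6-31G(d)//B3LYP-D3(BJ)/def2-SVP, in electronic energy in the gas phase, raises the barrier, counted from the separated molecules, by 8.5 kcal/mol. Staying with that basis set, going from B3LYP-D3(BJ)/def2-SVP to B3LYP-D3(BJ)/6-31G(d)//B3LYP-D3(BJ)/def2-SVP, in electronic energy in the gas phase, lowers the barrier, counted from the separated molecules, by 1.4 kcal/mol. The next entry brings another functional and another basis set: going from B3LYP-D3(BJ)/def2-SVP to M06-2X/6-311+G(d,p)//B3LYP-D3(BJ)/def2-SVP, in electronic energy in the gas phase, raises the barrier, counted from the separated molecules, by 5.1 kcal/mol. For the last of the four, going from B3LYP-D3(BJ)/def2-SVP to ωB97M-V/def2-TZVP//B3LYP-D3(BJ)/def2-SVP, in electronic energy in the gas phase, raises the barrier, counted from the separated molecules, by 5.6 kcal/mol.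

That settles the shifts, and the barriers themselves are next, in the same sequence. On the geometries optimised at B3LYP-D3(BJ)/def2-SVP, the saddle point's and those of the minima on both sides, the barrier in electronic energy above the separated molecules in the gas phase comes to 12.7 kcal/mol at B3LYP-D3(BJ)/def2-SVP, 21.2 kcal/mol at B3LYP/6-31G(d), 11.3 kcal/mol at B3LYP-D3(BJ)/6-31G(d), 17.8 kcal/mol at M06-2X/6-311+G(d,p) and 18.3 kcal/mol at ωB97M-V/def2-TZVP.

One question remains: how do the two ends of the step stand to each other at each level? The geometry's own level gives a reaction energy of -52.9 kcal/mol in electronic energy between the separate, relaxed molecules of the two sides at B3LYP-D3(BJ)/def2-SVP in the gas phase. Next in the sequence comes a reaction energy of -48.9 kcal/mol in electronic energy between the separate, relaxed molecules of the two sides at B3LYP/6-31G(d)//B3LYP-D3(BJ)/def2-SVP in the gas phase. Then stands a reaction energy of -56.0 kcal/mol in electronic energy between the separate, relaxed molecules of the two sides at B3LYP-D3(BJ)/6-31G(d)//B3LYP-D3(BJ)/def2-SVP in the gas phase. The fourth entry is a reaction energy of -50.7 kcal/mol in electronic energy between the separate, relaxed molecules of the two sides at M06-2X/6-311+G(d,p)//B3LYP-D3(BJ)/def2-SVP in the gas phase. The sequence closes with a reaction energy of -53.1 kcal/mol in electronic energy between the separate, relaxed molecules of the two sides at ωB97M-V/def2-TZVP//B3LYP-D3(BJ)/def2-SVP in the gas phase.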